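Begin at the reactant end of the path, with the molecule as drawn: `[CH:4]1=[C:9](Oc2ccccc2)[CH2:7]O[CH2:6]1`. What do you see? A five-membered ring with one oxygen in it, and a phenoxy group on the ring carbon C9. Here is the whole step, with its labels: `c1ccc(O[C:9]2=[CH:4][CH2:6]O[CH2:7]2)cc1>>c1ccc(O[c:9]2[cH:4][cH:6]o[cH:7]2)cc1.[H][H]`. The step drawn here, read from left to right, is a loss of dihydrogen from a five-membered ring (a 1,4-elimination across the ring).

Now read the ring atom by atom, and do it with your pencil on the drawing. C9 carries a double bond to C4. C4 is joined to C6, C6 to the ring oxygen, that oxygen to C7, and C7 back to C9. So the two carbons that give up hydrogen, C6 and C7, stand on either side of the ring oxygen. Each of them carries two hydrogens, and one of each pair is named here after its carbon: H6 on C6, H7 on C7. Those two named atoms leave as dihydrogen, `[H][H]`.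

What has to change? Two bonds break, H7-C7 and C6-H6, and one bond forms, H7-H6. The ring is rewritten as well. Look at the other product, `c1ccc(O[c:9]2[cH:4][cH:6]o[cH:7]2)cc1`, and write its ring with alternating bonds. C7-C9 rises to a double bond, C4-C6 rises to a double bond, and C9-C4 drops to a single bond.

Throughout, the bond orders are of Wiberg's kind, in the IAO basis. Two questions stay open. Where along the path does the transition state lie? And do H7-C7 and C6-H6 change together, or one after the other?

Before the first energy, one convention: energies are given in electronic energy at B3LYP-D3(BJ)/def2-SVP in the gas phase, unless something else is named, and a barrier is counted from the minimum at the reactant end of the path.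

Which atoms should you watch? Take three contacts: the gap between H7 and H6, and the two bonds that tie these hydrogens to their carbons. Keep your eye on those three from here on.

At 1% of the stretch of the path in which the bonds change the electronic energy at B3LYP-D3(BJ)/def2-SVP in the gas phase is 23.2 kcal/mol above the minimum at the reactant end of the path, with H7-H6 at 1.67 Å (bond order 0.04), H7-C7 at 1.17 Å (0.87), C6-H6 at 1.17 Å (0.87).

Now go to the top of the path. Where does the transition state lie? The transition state comes at 38% of the stretch of the path in which the bonds change, and judged by how far the bond changes have come, the transition state is central.

What is there to look at in the molecule at that place? The same three contacts, and this time set the two bonds to carbon side by side.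

At 38% of the stretch of the path in which the bonds change the electronic energy at B3LYP-D3(BJ)/def2-SVP in the gas phase is 52.5 kcal/mol above the minimum at the reactant end of the path, with H7-H6 at 1.06 Å (bond order 0.43), H7-C7 at 1.51 Å (0.46), C6-H6 at 1.51 Å (0.46).

And how high is the barrier? The step faces a 52.5 kcal/mol barrier in electronic energy above the minimum at the reactant end of the path at B3LYP-D3(BJ)/def2-SVP in the gas phase. Right beside it stands a 55.9 kcal/mol barrier in electronic energy above the minimum at the reactant end of the path at ωB97M-V/def2-TZVP//B3LYP-D3(BJ)/def2-SVP in the gas phase.

Back to the second question. Do the two carbon-hydrogen bonds keep pace, or does one of them run ahead? At the transition state, H7-C7 and C6-H6 are about equally far along, and along the path H7-C7 and C6-H6 change together. The path runs in one stage.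

Now go on beyond the saddle point, towards the close of the stretch, and look once more at H7, H6 and their two carbons.

At 97% of the stretch of the path in which the bonds change the electronic energy at B3LYP-D3(BJ)/def2-SVP in the gas phase is 26.3 kcal/mol above the minimum at the reactant end of the path, with H7-H6 at 0.77 Å (bond order 0.93), H7-C7 at 2.10 Å (0.05), C6-H6 at 2.12 Å (0.05). At 97% of that stretch the path is not yet at its end: the energy there lies 11.6 kcal/mol above the minimum at the product end of the path. The step has a reaction energy in electronic energy between the minima at the two ends of the path at B3LYP-D3(BJ)/def2-SVP in the gas phase that comes to 14.7 kcal/mol.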